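Let us start with what is on the board, `C[N:2]([CH3:4])[CH2:3]C#N`. The nitrogen N2 carries three carbons: a spectator methyl group, the methyl carbon C4 with its hydrogen H4, and the methylene carbon C3, which bears the cyano group and the hydrogen H3. On the product side we draw `C[N+:2]([CH2-:4])=[CH:3]C#N` and `[H][H]`. So C4-H4 breaks, C3-H3 breaks, and H4-H3 forms. The reacting atoms, N2, C3, H3, H4 and C4, close a ring of five atoms at the transition state. In the drawn product N2 has a positive formal charge and C4 a negative one.

What would one expect from the structures alone? The forecaster reasoned that two strong carbon-hydrogen bonds would be traded for one hydrogen-hydrogen bond and a charge-separated product. It reasoned that the nitrogen bridge would give the transition state scant stabilization, so the barrier should be very large. The forecaster thought that the products should lie high in energy, so the transition state should look like them. The forecaster pictured H4 as the hydride-like partner and H3 as the proton-like partner. From that asymmetry it expected two stages around a single saddle, with the hydrogen-hydrogen bond expected to grow at the cost of the methyl carbon-hydrogen bond. The bond from the cyano-bearing carbon to its hydrogen would, in the forecaster's view, let go only afterwards.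

Now we walk along the path, and we need two conventions. For the bonds, bond orders are Wiberg bond orders in the IAO basis. For the energies, energies are given in electronic energy at B3LYP-D3(BJ)/def2-SVP in the gas phase, unless something else is named, and a barrier is counted from the minimum at the reactant end of the path.

We look at the two hydrogens and their carbons near the start of the stretch: at 8% of the stretch of the path in which the bonds change the energy at B3LYP-D3(BJ)/def2-SVP is 30.4 kcal/mol, with H4-H3 at 1.49 Å (bond order 0.07), C4-H4 at 1.24 Å (0.86), C3-H3 at 1.32 Å (0.78).

Where does the saddle stand? At this level the transition state lies at 43% of the stretch of the path in which the bonds change. On its position, the blind forecast that the transition state would be late holds: this is a late transition state.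

How high is it? The calculation gives a barrier of 61.2 kcal/mol in electronic energy above the minimum at the reactant end of the path at B3LYP-D3(BJ)/def2-SVP in the gas phase, and beside it a barrier of 68.7 kcal/mol in electronic energy above the minimum at the reactant end of the path at ωB97M-V/def2-TZVP//B3LYP-D3(BJ)/def2-SVP in the gas phase. On the height, the blind forecast of 86.0 kcal/mol for the barrier in electronic energy above the minimum at the reactant end of the path at B3LYP-D3(BJ)/def2-SVP in the gas phase came out 24.8 kcal/mol too high.

Next we ask how the three bonds compare at the saddle. There C3-H3 and C4-H4 are about equally far along at the transition state, and at the transition state, C4-H4 and H4-H3 are about equally far along. On the sequence, the blind forecast that H4-H3 would change before C3-H3 along the path stays open: the calculation does not settle it. On the shape of the path, the forecast that the path would run in two stages does not hold: the path runs in one stage.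

What remains is to see where the dihydrogen and the two carbons stand near the product end of the stretch: at 96% of the stretch of the path in which the bonds change the energy at B3LYP-D3(BJ)/def2-SVP is 50.9 kcal/mol, with H4-H3 at 0.76 Å (bond order 0.93), C4-H4 at 2.21 Å (0.06), C3-H3 at 2.24 Å (0.05).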